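`[N-:9]=[N+:1]=[O:4].c1ccc(CC[C:8]#[CH:7])cc1>>c1ccc(CC[c:8]2[n:9][n:1][o:4][cH:7]2)cc1`

`[N-:9]=[N+:1]=[O:4].c1cncc(C[C:8]#[CH:7])c1>>c1cncc(C[c:8]2[n:9][n:1][o:4][cH:7]2)c1`

The two reactions shown share their class: either one, taken from left to right as drawn, is a 1,3-dipolar cycloaddition of nitrous oxide to an alkyne.

One group is swapped between the two drawings: the benzyl member has a benzyl group where the 3-pyridyl member has a 3-pyridyl ring. On the left-hand side of each reaction stand two molecules: nitrous oxide, with its chain of atoms N9, N1 and O4, and a terminal alkyne, whose C7 carries the hydrogen and whose C8 carries the side chain. On the right-hand side stands one molecule, with a five-membered ring made of C7, C8, N9, N1 and O4. Two new bonds close that ring, the same two in both reactions: O4-C7 forms, and N9-C8 forms. The triple bond C7-C8 and the double bond O4-N1 are gone, and with them the formal charges on N1 and N9, while N1-N9 is still a double bond in the Kekulé form of the new aromatic ring; each of those three atom pairs stays linked as a ring bond. The changed group sits on none of these atoms. In both members, on both sides, a methylene stands on C8, and the benzyl group or the 3-pyridyl ring is attached to that methylene, one carbon away from C8.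

Lower means more negative or less positive, and a lower member is named only where the two differ by more than 1.0 kcal/mol; either member's reaction energy is a difference between the separate, relaxed molecules of the two sides: right-hand side less left-hand side; neither kind of energy has structures of its own: structures and harmonic frequencies are those of B3LYP-D3(BJ)/def2-SVP; the level B3LYP-D3(BJ)/def2-SVP and the gas phase are common to the four reaction energies; each free energy is that of ideal gases at 1 atm and 298.15 K; where two molecules become one, the free motion of two is traded for vibration in one, and the entropy so lost puts the reaction energy in free energy above the electronic one.

The benzyl member has a reaction energy of -46.0 kcal/mol in electronic energy, the 3-pyridyl member one of -44.9 kcal/mol; the two differ by 1.1 kcal/mol, with the benzyl member the lower.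

Taken in free energy, the reaction energy is -31.3 kcal/mol in the benzyl member's case and -29.7 kcal/mol in the 3-pyridyl member's, so that the benzyl member lies 1.6 kcal/mol lower.

Run the 3-pyridyl member's reaction forwards and the benzyl member's backwards, on paper: the energy of that exchange is the 3-pyridyl member's reaction energy less the benzyl member's.

Between electronic energy and free energy the shifts in reaction energy are +14.7 kcal/mol for the benzyl member, +15.2 kcal/mol for the 3-pyridyl member; with its sign, the difference is +1.1 kcal/mol before and +1.6 kcal/mol after the change, 0.5 kcal/mol apart.

The count for this class covers 30 pairs built from 31 reactions: 0.3 kcal/mol is the median size of a difference's change, 14.7 kcal/mol that of a reaction energy's shift; in eight pairs out of ten the change is 0.6 kcal/mol or less; a lower member is named in electronic energy in 13 pairs; in free energy that member stays lower in 12, gives way in none, and the call is too close in 1; the pairs counted for the class include this pair.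

On a further pair from this class, take the difference in free energy to be its value in electronic energy: within 0.6 kcal/mol of that value eight times out of ten; in 12 of the 13 ranked pairs the lower member stays the same; single reaction energies are shifted at least twice as much, 14.7 kcal/mol against 0.3 kcal/mol in the median; what is measured is the change of the kind of energy, not the error of the harmonic treatment.

This pair's own difference changes by 0.5 kcal/mol between the two settings, within the rule's 0.6 kcal/mol; the benzyl member stays the lower member, in electronic energy and in free energy.

How often such an estimate holds was counted on some computed cases of the class; for further cases it may hold less often.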